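In `CC(C)([N+](=O)[O-])[C:4]#[CH:9].C[S:6][OH:8]>>CC(C)([N+](=O)[O-])[C:4](=[CH2:9])[S@@:6](C)=[O:8]` two bonds have to form, C9-H8 and C4-S6, and one has to break, O8-H8. Read off the drawing, the hydrogen H8 leaves the oxygen O8 of `C[S:6][OH:8]` and ends on the terminal carbon C9, while the sulfur S6 ends on the inner carbon C4 and keeps its oxygen. Both new bonds land on the two carbons of the triple bond.

What is changed between the two members? One alkyne carries a nitro group, and the other, `[CH:9]#[C:4]C(C)(C)CC`, carries an ethyl group in its place. The group stands on neither C4 nor C9. It hangs on the carbon that also bears two methyl groups, and that carbon is bonded directly to C4, one of the atoms that gain a bond. The atoms S6, O8 and H8 sit in the partner, which is the same in both members.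

What does this exchange do to the barrier? Energies are given in electronic energy at ωB97M-V/def2-TZVP//B3LYP-D3(BJ)/def2-SVP in the gas phase, unless something else is named, and a barrier is counted from the separated molecules. In the calculation, from the ethyl member to the nitro member the barrier in electronic energy above the separated molecules at ωB97M-V/def2-TZVP//B3LYP-D3(BJ)/def2-SVP in the gas phase goes down by 4.2 kcal/mol, from 13.0 kcal/mol to 8.8 kcal/mol.

Where on the path does each transition state stand? By bond order is meant the Wiberg bond order in the IAO basis, by charge the IAO charge, at B3LYP-D3(BJ)/def2-SVP. The transition state of the ethyl member is central, and the transition state of the nitro member is early.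

Which bond comes up next? The group stands next to C4, and the new bond at C4 is C4-S6. How long is it at each saddle point? C4-S6 at the transition state of the ethyl member, 2.42 Å, is longer than that bond at the transition state of the nitro member, 2.35 Å. How does it stand beside the breaking bond in the nitro member? C4-S6 is further along than O8-H8 at the transition state of the nitro member. What charges sit on the two ends of this bond? The charge on C4 at the transition state of the nitro member, -0.06 e, is more negative than that at the transition state of the ethyl member, -0.02 e, and the charge on S6 at the transition state of the ethyl member, 0.60 e, is more negative than that at the transition state of the nitro member, 0.63 e.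

Then the hydrogen. How long is O8-H8, the bond that has to break? O8-H8 at the transition state of the ethyl member, 1.17 Å, is longer than that bond at the transition state of the nitro member, 1.12 Å. How do the two bonds at H8 stand against each other within each member? O8-H8 and C9-H8 are about equally far along at the transition state of the ethyl member, and at the transition state of the nitro member, C9-H8 and O8-H8 are about equally far along. What of the charges at the departing end? The two members are about the same in the charge on O8 and the charge on H8, all at the transition state.

Where does the step end, once the former H8 sits on C9 and S6 on C4? The reaction energy in electronic energy between the separate, relaxed molecules of the two sides at ωB97M-V/def2-TZVP//B3LYP-D3(BJ)/def2-SVP in the gas phase for the nitro member, -32.1 kcal/mol, is lower than that for the ethyl member, -28.4 kcal/mol.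

One charge and one distance remain, both at C9. What charge does C9 carry? The charge on C9 at the transition state of the ethyl member, -0.37 e, is more negative than that at the transition state of the nitro member, -0.34 e. And the distance to H8? C9-H8 at the transition state of the nitro member, 1.50 Å, is longer than that bond at the transition state of the ethyl member, 1.43 Å.

Which distance at the transition state goes with the barrier in this pair?

In this pair the lower barrier in electronic energy above the separated molecules at ωB97M-V/def2-TZVP//B3LYP-D3(BJ)/def2-SVP in the gas phase goes with the longer C9-H8 distance at the transition state.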